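The forecaster's first thought began with this drawn step: `C[CH:1]=[N+:7]=[N-:2].C[C:4]#[C:5]C(F)(F)F>>C[C@@H:1]1[N:7]=[N:2][C:4](C)=[C:5]1C(F)(F)F`. The step drawn here, read from left to right, is a 1,3-dipolar cycloaddition of a diazo compound to an alkyne. Partner A is `C[CH:1]=[N+:7]=[N-:2]`, which bears C1, N2 and N7, and partner B is `C[C:4]#[C:5]C(F)(F)F`, which bears C4 and C5. Two new bonds, C1-C5 and N2-C4, close a ring of five atoms, made up of C1, N7, N2, C4 and C5. C5 bears the trifluoromethyl group and C4 a methyl group, while C1 bears a methyl group and a hydrogen. C1-N7 is drawn double in partner A and single in the product. C5-C4 is drawn triple in partner B and double in the product. Partner A is drawn with a positive charge on N7 and a negative charge on N2, and the product carries neither. The forecaster reasoned that partner A would serve as the three-atom unit, with C1 as its nucleophilic carbon end. It reasoned that partner B would supply the two-atom unit.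

What would the forecaster make of the groups on the alkyne? It reasoned that the trifluoromethyl group on C5 would withdraw electron density from partner B and lower its empty orbital. It thought that the interaction of the diazo carbon with that orbital would be the leading one. It argued that attack of C1 on C5 would be the less favoured sense for a nucleophilic carbon end. That should cost something in the barrier. The forecaster concluded with a figure for the barrier above a weakly bound complex of the two partners.

How long should the two forming bonds be at the transition state? The forecaster expected C1-C5 to be the shorter of the pair and N2-C4 the longer, since C1 should be the better donor and since it took C5, probably mistakenly, for the more electrophilic site, which in a trifluoromethyl alkyne is usually the far carbon, here C4.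

And what should the transition state look like? The forecaster reasoned that two new bonds and a ring should make the step strongly exothermic. It thought that the transition state should then stay clear of the late side. From lengths of that kind it concluded that the transition state would be central.

Now the geometry of the saddle point. The optimised structure has C1-C5 measuring 2.28 Å at the transition state. The forecast of 2.25 Å for C1-C5 is 0.03 Å shorter than the calculated value and counts as a hit. The partner bond in the same structure shows N2-C4 measuring 2.36 Å. The forecast of 2.45 Å for N2-C4 is 0.09 Å longer than the calculated value and counts as a hit. The ring in the product has C1-C5 measuring 1.50 Å at the product end of the path and N2-C4 measuring 1.44 Å.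

How far have the bonds come at the saddle point? The charges are IAO charges and the bond orders are of Wiberg's kind, in the IAO basis, at B3LYP-D3(BJ)/def2-SVP. The two forming bonds carry a C1-C5 bond order of 0.27 at the transition state and an N2-C4 bond order of 0.23. C1-C5 has covered 27% of the way to its product bond order, and N2-C4 has covered 21% of the way to its product bond order. On average the two forming bonds stand at 24% of their change in bond order. The calculation also assigns a synchronicity of 0.88 at the transition state. Among the bonds of the partners stand a C1-N7 bond order of 1.33 at the transition state, a C5-C4 bond order of 2.48 and an N7-N2 bond order of 2.29. Concerning the character of the transition state, the blind forecast that the transition state would be central does not hold: this is an early transition state. Along the route from one end to the other, the path runs in one stage.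

How much charge has passed between the partners at the saddle point? Partner A has given up 0.15 e of charge at the transition state, and partner B has taken up 0.15 e of charge at the transition state.

Where do the frontier orbitals of the two molecules lie? The calculation places the HOMO of partner A at -5.7 eV at B3LYP-D3(BJ)/def2-SVP and the LUMO of partner A at -1.2 eV at B3LYP-D3(BJ)/def2-SVP. Beside them stand the HOMO of partner B at -8.2 eV at B3LYP-D3(BJ)/def2-SVP and the LUMO of partner B at 0.1 eV at B3LYP-D3(BJ)/def2-SVP. The gap from the HOMO of partner B to the LUMO of partner A at B3LYP-D3(BJ)/def2-SVP, 7.0 eV, is larger than the gap from the HOMO of partner A to the LUMO of partner B at B3LYP-D3(BJ)/def2-SVP, 5.8 eV.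

What does it cost to bring the two molecules to this geometry? Here the level is ωB97M-V/def2-TZVP//B3LYP-D3(BJ)/def2-SVP in the gas phase, energies are told in electronic energy and a barrier is measured from the complex of the two partners, save where something else is named. The 13.9 kcal/mol of electronic energy to distort partner A, the 10.3 kcal/mol of electronic energy to distort partner B and the electronic interaction energy of -18.1 kcal/mol between them add up to the barrier of 6.1 kcal/mol in electronic energy above the separated molecules at B3LYP-D3(BJ)/def2-SVP in the gas phase.

What separates the two ends of the path in energy? The closing of the ring comes with a -58.0 kcal/mol reaction energy at ωB97M-V/def2-TZVP//B3LYP-D3(BJ)/def2-SVP in the gas phase, in electronic energy, between the minima at the two ends of the path.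

One height remains. The calculation arrives at a barrier of 14.1 kcal/mol at ωB97M-V/def2-TZVP//B3LYP-D3(BJ)/def2-SVP in the gas phase, in electronic energy, above the complex of the two partners. The blind forecast of 13.0 kcal/mol for the barrier in electronic energy above the complex of the two partners at ωB97M-V/def2-TZVP//B3LYP-D3(BJ)/def2-SVP in the gas phase lies 1.1 kcal/mol under the calculated value and counts as a hit.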